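`F[C:2]([CH:6]=[CH2:8])=[CH2:4].CO/[CH:9]=[CH:1]/C=O>>CO[C@@H:9]1[CH2:8][CH:6]=[C:2](F)[CH2:4][C@H:1]1C=O`

`F[C:2]([CH:6]=[CH2:8])=[CH2:4].O=C/[CH:1]=[CH:9]/C(F)(F)F>>O=C[C@@H:1]1[CH2:4][C:2](F)=[CH:6][CH2:8][C@H:9]1C(F)(F)F`

Read from left to right, both reactions drawn here are of one class: each is a Diels-Alder reaction.

In both the methoxy member and the trifluoromethyl member the diene is the same molecule, a butadiene with a fluorine atom on the inner carbon C2, its chain running C4, C2, C6, C8. The partner in both is an aldehyde with a carbon-carbon double bond C9-C1, the formyl group standing on C1. Two bonds form in each reaction, C8-C9 and C4-C1, joining the two ends of the diene to the two alkene carbons of the partner. No bond breaks. As drawn, C6-C2 rises to a double bond, while C8-C6, C2-C4 and C9-C1 each drops to a single bond. The one group that is changed stands on C9: a methoxy group, attached through its oxygen, in the methoxy member, and a trifluoromethyl group, attached through its carbon, in the trifluoromethyl member. C9 is itself an atom that takes a new bond, and C1, which bears the formyl group, is its neighbour. Each product is a cyclohexene, a ring of six carbons, with its double bond between C2 and C6 and fluorine on C2. The formyl group stands on C1 and the varied group on C9, adjacent ring positions.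

No structure is optimised anew for either level: the geometries are those of B3LYP-D3(BJ)/def2-SVP; which barrier is the lower is said only for gaps over 1.0 kcal/mol; for either member a barrier is the height above the separated molecules; the kind of energy and the medium stay the same throughout: electronic energy, in the gas phase. The members are compared by their exo transition states, and the endo ones are left out. At M06-2X/def2-TZVP one finds a barrier of 24.9 kcal/mol for the methoxy member and of 14.6 kcal/mol for the trifluoromethyl member, a gap of 10.3 kcal/mol with the trifluoromethyl member as the lower. At ωB97M-V/def2-TZVP the barrier is 26.0 kcal/mol for the methoxy member and 15.7 kcal/mol for the trifluoromethyl member: the trifluoromethyl member has the lower one, by 10.3 kcal/mol. Between M06-2X/def2-TZVP and ωB97M-V/def2-TZVP the two barriers move by +1.1 kcal/mol (the methoxy member) and +1.1 kcal/mol (the trifluoromethyl member): taken as the trifluoromethyl member's barrier less the methoxy member's, the gap is -10.3 kcal/mol before the change and after, no move to the tenth. Across 3,577 counted pairs of 3,821 reactions in this class, a single barrier moves by a median of 0.8 kcal/mol, the gap of a pair by a median of 0.2 kcal/mol, signs left aside; eight of ten gaps keep within 0.3 kcal/mol; where the gap is called at M06-2X/def2-TZVP, in 1,957 pairs, the order holds at ωB97M-V/def2-TZVP in 1,832, turns in none and is too close to call in 125; this pair is among those counted. Where a further pair of the class comes in, the gap at M06-2X/def2-TZVP stands for the gap at ωB97M-V/def2-TZVP, give or take 0.3 kcal/mol in eight cases of ten; against a gap's 0.2 kcal/mol, a barrier's own median move is 0.8 kcal/mol: twice as much or more; the 0.3 kcal/mol comes from the spread of the gaps' moves and holds nothing of the error of either level. Worked on this pair: a move of 0.0 kcal/mol, within the 0.3 kcal/mol that eight of ten keep; the pair's order holds: the trifluoromethyl member has the lower barrier at M06-2X/def2-TZVP and at ωB97M-V/def2-TZVP.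

How often such an estimate holds was counted on some computed cases of the class; for further cases it may hold less often.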